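In `C/[CH:9]=[CH:2]/[CH2:8][CH2:3]/[CH:4]=[CH:5]/Cl` a methyl group sits on C9 and a chlorine on C5, the two outer carbons of the reacting stretch. C9 is double-bonded to C2 and C5 to C4, and the two methylene carbons C8 and C3 link the alkenes.

Which bonds must change? The reaction is `C/[CH:9]=[CH:2]/[CH2:8][CH2:3]/[CH:4]=[CH:5]/Cl>>C[C@@H:9]([CH:2]=[CH2:8])[C@@H:5](Cl)[CH:4]=[CH2:3]`. C9-C5 forms and C8-C3 breaks in the same step. C2-C8 rises to a double bond, and so does C3-C4. C9-C2 drops to a single bond, and so does C4-C5.

What separates the two paths? The same bonds change on both, and on both the reacting atoms form a ring of six at the transition state. The paths go by their shape: that ring is a chair on one and a boat on the other. The chair path leads to `[CH2:8]=[CH:2][C@H:9](C)[C@@H:5](Cl)[CH:4]=[CH2:3]`, the boat path to `[CH2:8]=[CH:2][C@@H:9](C)[C@@H:5](Cl)[CH:4]=[CH2:3]`, and the two structures differ in the configuration at C9.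

Which shape should lie lower? The forecaster reasoned that the chair would keep the two three-carbon halves staggered. The forecaster reasoned that the boat would force eclipsing on the developing pi systems. The forecaster argued that the boat would also press C2 and C4 face to face, at a cost in repulsion between filled orbitals. It thought that neither the methyl group nor the chlorine would add a penalty in the chair. The forecaster thought that the chlorine might compress the gap a little but would not reverse it. The forecaster expected that the chair path would have the lower barrier and that the gap would come mainly from the boat's own electronic and torsional cost.

Now the barriers. What follows is electronic energy at ωB97M-V/def2-TZVP on geometries from B3LYP-D3(BJ)/def2-SVP in the gas phase wherever nothing else is named, with each barrier counted from the reactant at its lowest located minimum. The blind forecast that the chair path would have the lower barrier holds: the barrier in electronic energy above the reactant at its lowest located minimum at ωB97M-V/def2-TZVP//B3LYP-D3(BJ)/def2-SVP in the gas phase on the boat path, 48.8 kcal/mol, is higher than that on the chair path, 39.6 kcal/mol. As for the size of the gap, the blind forecast of 6.0 kcal/mol for the gap by which the chair path would lie below the other, both barriers taken in electronic energy above the reactant at its lowest located minimum at ωB97M-V/def2-TZVP//B3LYP-D3(BJ)/def2-SVP in the gas phase, came out 3.2 kcal/mol too small. The chair path is favoured over the boat path, of the paths computed: the barrier in electronic energy above the reactant at its lowest located minimum at ωB97M-V/def2-TZVP//B3LYP-D3(BJ)/def2-SVP in the gas phase of the boat path lies 9.2 kcal/mol above that of the chair path.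

How do the two products compare with the reactant? The reaction energy in electronic energy between the separate, relaxed molecules of the two sides at ωB97M-V/def2-TZVP//B3LYP-D3(BJ)/def2-SVP in the gas phase on the chair path, 1.2 kcal/mol, and that on the boat path, 0.6 kcal/mol, are about the same.

Where do the two transition states stand in space? The distances to look at are C9-C5 and C8-C3. The chair path shows C9-C5 at 2.11 Å and C8-C3 at 2.16 Å at the chair transition state. The boat path shows C9-C5 at 2.28 Å and C8-C3 at 2.32 Å at the boat transition state.

Does the C8-C3 distance at the transition state go along with the barrier here? In this pair the lower barrier in electronic energy above the reactant at its lowest located minimum at ωB97M-V/def2-TZVP//B3LYP-D3(BJ)/def2-SVP in the gas phase goes with the shorter C8-C3 distance at the transition state.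

Bond orders come next. By bond order is meant the Wiberg bond order in the IAO basis, at B3LYP-D3(BJ)/def2-SVP. How far has each bond come? On the chair path, C9-C5 has covered 47% of the way to its product bond order at the chair transition state, and C8-C3 has covered 59% of the way to its product bond order. On the boat path, C9-C5 has covered 38% of the way to its product bond order at the boat transition state, and C8-C3 has covered 67% of the way to its product bond order. C8-C3 is further along than C9-C5 at the boat transition state. The transition state is central in both paths.

With the method that supplied the geometries, the barrier in electronic energy above the reactant at its lowest located minimum at B3LYP-D3(BJ)/def2-SVP in the gas phase on the chair path, 33.4 kcal/mol, is lower than that on the boat path, 40.8 kcal/mol.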